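In `C[C:2](=[CH2:4])[O:7][CH2:8]/[CH:6]=[CH:1]/c1cccc(C#N)c1` the oxygen O7 stands between two carbon chains. On one side it is bonded to C2, which carries a methyl group and is double-bonded to the methylene end C4. On the other side it is bonded to the methylene carbon C8, and C8 is joined to C6. C6 is double-bonded to C1 in a trans alkene, and C1 carries a benzene ring with a cyano group in the meta position.

What must change to reach the product? The reaction as drawn is `C[C:2](=[CH2:4])[O:7][CH2:8]/[CH:6]=[CH:1]/c1cccc(C#N)c1>>C[C:2]([CH2:4][C@H:1](c1cccc(C#N)c1)[CH:6]=[CH2:8])=[O:7]`. C4-C1 forms and O7-C8 breaks. C2-O7 rises to a double bond, C8-C6 rises to a double bond, C4-C2 drops to a single bond and C6-C1 drops to a single bond. C1 now carries four different groups: a hydrogen, the aryl ring, the vinyl group made of C6 and C8, and the methylene carbon C4.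

Where is the fork? Both paths make and break the same bonds, and they go by the shape of the ring of six atoms at the saddle point: chair on one path, boat on the other. As drawn, the chair path ends in `[CH2:8]=[CH:6][C@H:1]([CH2:4][C:2](C)=[O:7])c1cccc(C#N)c1` and the boat path ends in `[CH2:8]=[CH:6][C@@H:1]([CH2:4][C:2](C)=[O:7])c1cccc(C#N)c1`, but these two are mirror images, and each path gives both from the achiral reactant.

Which shape should have the lower barrier? The forecaster reasoned that the chair would keep the two fragments staggered across the forming and breaking bonds. It reasoned that the boat would set C2 and C6 eclipsed over each other, with added repulsion between their electrons. The aryl group on C1 should take a pseudoequatorial position in the chair and meet neither the methyl group on C2 nor C4. The cyano group was thought to act equally on both paths. The forecaster judged that no ring tether and no axial group would work for the boat. The forecaster expected that the chair path would have the lower barrier. It expected a clear gap between the two barriers.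

What follows is electronic energy at ωB97M-V/def2-TZVP on geometries from B3LYP-D3(BJ)/def2-SVP in the gas phase, with each barrier counted from the reactant at its lowest located minimum, wherever nothing else is named. The blind forecast that the chair path would have the lower barrier holds: the barrier in electronic energy above the reactant at its lowest located minimum at ωB97M-V/def2-TZVP//B3LYP-D3(BJ)/def2-SVP in the gas phase on the boat path, 35.6 kcal/mol, is higher than that on the chair path, 32.7 kcal/mol. As to the size of that gap, the blind forecast of 5.5 kcal/mol for the gap by which the chair path would lie below the other, both barriers taken in electronic energy above the reactant at its lowest located minimum at ωB97M-V/def2-TZVP//B3LYP-D3(BJ)/def2-SVP in the gas phase, came out 2.6 kcal/mol too large.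

How far has each path come at its saddle point? The bond orders are of Wiberg's kind, in the IAO basis, at B3LYP-D3(BJ)/def2-SVP. The transition state is central in both paths. For the two bonds drawn as forming and breaking, the two paths are about the same in the mean share of their change in bond order that the two forming and breaking bonds have made, the share of its change in bond order that C4-C1 has made and the share of its change in bond order that O7-C8 has made, all at the transition state. Within each path these two bonds can be set against each other: at the chair transition state, O7-C8 is further along than C4-C1, and at the boat transition state, O7-C8 is further along than C4-C1. One measure sets the two saddle points apart, and in it the synchronicity at the chair transition state, 0.70, is larger than that at the boat transition state, 0.63.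

How do the two paths stand against each other in the end? The chair path is favoured over the boat path, of the paths computed, and the barrier in electronic energy above the reactant at its lowest located minimum at ωB97M-V/def2-TZVP//B3LYP-D3(BJ)/def2-SVP in the gas phase of the boat path lies 2.9 kcal/mol above that of the chair path.

What of the products? The reaction energy in electronic energy between the reactant and the product, each at its lowest located minimum at ωB97M-V/def2-TZVP//B3LYP-D3(BJ)/def2-SVP in the gas phase on the chair path, -17.3 kcal/mol, and that on the boat path, -17.3 kcal/mol, are about the same.

One comparison remains, and in it the barrier in electronic energy above the reactant at its lowest located minimum at B3LYP-D3(BJ)/def2-SVP in the gas phase on the chair path, 26.8 kcal/mol, is lower than that on the boat path, 28.8 kcal/mol.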